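Take two molecules: `c1ccc(CC[C:8]#[CH:2])cc1` and `C[S:6][OH:4]`. Both paths start from this one pair, and they part over a single matter: which alkyne carbon receives the sulfur. C8 bears the chain that ends in the phenyl ring; C2 is the terminal carbon. In the second molecule S6 carries a methyl group and O4, and O4 carries H4.

Sulfur can go to C8, and H4 then goes to C2: `c1ccc(CC[C:8]#[CH:2])cc1.C[S:6][OH:4]>>C[S@:6]([C:8](CCc1ccccc1)=[CH2:2])=[O:4]`. Here C8-S6 forms, C2-H4 forms and O4-H4 breaks. Or sulfur can go to C2, and H4 then goes to C8: `c1ccc(CC[C:8]#[CH:2])cc1.C[S:6][OH:4]>>C[S@:6](/[CH:2]=[CH:8]/CCc1ccccc1)=[O:4]`. Here C2-S6 forms, C8-H4 forms and O4-H4 breaks. On each path two bonds form and one breaks, and the drawings differ in where sulfur and hydrogen end up.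

Any talk of bonds at a transition state needs a measure. The bond orders are of Wiberg's kind, in the IAO basis and the charges are IAO charges, at B3LYP-D3(BJ)/def2-SVP. With that in hand, the open questions can be put. How far have the new bonds come at each transition state? How high does each transition state stand? And once those answers are in, where do the two transition states differ?

Start with sulfur going to C8. As computed, C8-S6 stands at 43% of its change in bond order at the transition state of the sulfur at more substituted carbon path, and C2-H4 stands at 39% of its change in bond order. Now sulfur going to C2, where the same question applies to the other pair of new bonds. C2-S6 stands at 46% of its change in bond order at the transition state of the sulfur at less substituted carbon path, and C8-H4 stands at 38% of its change in bond order.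

The height is still open, and a height needs a convention. Energies are given in electronic energy at ωB97M-V/def2-TZVP//B3LYP-D3(BJ)/def2-SVP in the gas phase, unless something else is named, and a barrier is counted from the separated molecules. Both paths leave from the same pair of molecules, and the question is plain: what does each transition state come to? On the computed energies, going from the sulfur at less substituted carbon path to the sulfur at more substituted carbon path lowers the barrier in electronic energy above the separated molecules at ωB97M-V/def2-TZVP//B3LYP-D3(BJ)/def2-SVP in the gas phase by 2.9 kcal/mol, from 15.4 kcal/mol to 12.5 kcal/mol. Between the two, the sulfur at more substituted carbon path is favoured over the sulfur at less substituted carbon path, of the paths computed.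

A gap is a number, and a careful reader still wants to see how the two transition states differ. Charge is the place to look, beginning at the two carbons that take up sulfur and hydrogen. Where sulfur goes to C8, the calculation places C2 with a charge of -0.35 e at the transition state of the sulfur at more substituted carbon path beside C8 with a charge of -0.01 e. Where sulfur goes to C2, it shows C2 with a charge of -0.22 e at the transition state of the sulfur at less substituted carbon path beside C8 with a charge of -0.16 e. And sulfur itself, on its way to carbon? The charge on S6 at the transition state of the sulfur at more substituted carbon path, 0.59 e, is more negative than that at the transition state of the sulfur at less substituted carbon path, 0.63 e.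

Then the hydrogen, which has to leave one atom and reach another. What about O4 and the atom it gives up? The two paths are about the same in the share of its change in bond order that O4-H4 has made, the charge on O4 and the charge on H4, all at the transition state. Do departure and arrival of H4 keep in balance on each path? For the move from O4 to C2, at the transition state of the sulfur at more substituted carbon path, O4-H4 and C2-H4 are about equally far along. For the move from O4 to C8, at the transition state of the sulfur at less substituted carbon path, O4-H4 and C8-H4 are about equally far along. And where on each path does the transition state stand? The transition state is central in both paths.

The products still need checking. Computed for the two products, the reaction energy in electronic energy between the separate, relaxed molecules of the two sides at ωB97M-V/def2-TZVP//B3LYP-D3(BJ)/def2-SVP in the gas phase on the sulfur at less substituted carbon path, -30.8 kcal/mol, and that on the sulfur at more substituted carbon path, -30.9 kcal/mol, are about the same. A careful reader asks one further thing: what do the barriers come to at the level used for the geometries? In the calculation, the barrier in electronic energy above the separated molecules at B3LYP-D3(BJ)/def2-SVP in the gas phase on the sulfur at more substituted carbon path, 5.9 kcal/mol, is lower than that on the sulfur at less substituted carbon path, 8.4 kcal/mol.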